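`COC(=O)C[N:5]1CCCC1.[CH3:9][Br:7]`

Notes to self on this one, structures first. The nitrogen N5 sits in a five-membered ring, so two of its three carbon neighbours are ring carbons. The third neighbour is a methylene carbon, and that methylene carries a methyl ester group, which puts the ester carbonyl carbon two bonds from N5. N5 has no hydrogen on it and no charge as drawn. The other partner is simple: C9 is a methyl carbon with three hydrogens and one bromine, Br7.

The whole step as drawn: `COC(=O)C[N:5]1CCCC1.[CH3:9][Br:7]>>COC(=O)C[N+:5]1([CH3:9])CCCC1.[Br-:7]`. As drawn, from left to right, this step is a Menshutkin reaction (an amine with an alkyl halide). Reading across the arrow, the N5-C9 bond forms and the C9-Br7 bond breaks, and those are the only two bonds that change. N5 ends up with four carbon neighbours and a formal positive charge, and Br7 leaves as bromide with a formal negative charge. Two neutral molecules go in; a cation and an anion come out.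

What should the climb look like from the structures alone? The forecaster pictured the lone pair on N5 attacking C9 from the side opposite Br7. The forecaster reasoned that the ring would keep its carbons pulled back and leave that lone pair accessible. It expected a methyl carbon to be the easiest kind of electrophile to reach. Both features should help the attack along. The forecaster argued that the ester group would work against this. It reasoned that the carbonyl would withdraw electron density through the methylene and weaken the donating power of N5. It expected the barrier to sit above that of a plain trialkylamine with the same bromide.

For the overall balance, the forecaster reasoned that separating charge would carry a large cost without a medium. It expected a polar medium to solvate the ammonium ion and the bromide well and to bring the step out downhill. It reasoned that the ester group would trim that exothermicity by destabilising the cation.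

Time to fix the convention before any value. Energies are given in electronic energy at ωB97M-V/def2-TZVP//B3LYP-D3(BJ)/ma-def2-SVP (with p functions on hydrogen) in a conductor-like polarizable continuum model of acetonitrile, unless something else is named, and a barrier is counted from the separated molecules; the geometries were optimised in that medium too. The calculation arrives at a barrier of 11.1 kcal/mol in electronic energy above the separated molecules at ωB97M-V/def2-TZVP//B3LYP-D3(BJ)/ma-def2-SVP (with p functions on hydrogen) in a conductor-like polarizable continuum model of acetonitrile. On the height of that climb, the blind forecast of 21.0 kcal/mol for the barrier in electronic energy above the separated molecules at ωB97M-V/def2-TZVP//B3LYP-D3(BJ)/ma-def2-SVP (with p functions on hydrogen) in a conductor-like polarizable continuum model of acetonitrile lies 9.9 kcal/mol over the calculated value.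

That is the bare electronic number, and the same saddle point can be quoted in other kinds of energy. The first rung of the ladder carries a barrier of 12.4 kcal/mol in electronic energy with zero-point energy above the separated molecules at ωB97M-V/def2-TZVP//B3LYP-D3(BJ)/ma-def2-SVP (with p functions on hydrogen) in a conductor-like polarizable continuum model of acetonitrile. Enthalpy is the second rung, with a barrier of 12.3 kcal/mol in enthalpy above the separated molecules at ωB97M-V/def2-TZVP//B3LYP-D3(BJ)/ma-def2-SVP (with p functions on hydrogen) in a conductor-like polarizable continuum model of acetonitrile. Free energy is the third rung, and the harmonic treatment brings a barrier of 23.2 kcal/mol in free energy (harmonic, 1 atm) above the separated molecules at ωB97M-V/def2-TZVP//B3LYP-D3(BJ)/ma-def2-SVP (with p functions on hydrogen) in a conductor-like polarizable continuum model of acetonitrile. Grimme's handling of the low modes on that rung gives a barrier of 23.7 kcal/mol in free energy (low modes after Grimme, 1 atm) above the separated molecules at ωB97M-V/def2-TZVP//B3LYP-D3(BJ)/ma-def2-SVP (with p functions on hydrogen) in a conductor-like polarizable continuum model of acetonitrile. In the standard state of a dissolved species, its free energy is counted at a fixed reference concentration of that species. Referred to the other standard state, the harmonic treatment comes to a barrier of 21.3 kcal/mol in free energy (harmonic, 1 M) above the separated molecules at ωB97M-V/def2-TZVP//B3LYP-D3(BJ)/ma-def2-SVP (with p functions on hydrogen) in a conductor-like polarizable continuum model of acetonitrile. The low-mode treatment on that same standard state comes to a barrier of 21.8 kcal/mol in free energy (low modes after Grimme, 1 M) above the separated molecules at ωB97M-V/def2-TZVP//B3LYP-D3(BJ)/ma-def2-SVP (with p functions on hydrogen) in a conductor-like polarizable continuum model of acetonitrile.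

Every value so far starts from the separated molecules. The two partners can also sit together as a complex at the reactant end of the path, and that minimum is a starting point of its own. Counted from there, the electronic climb stands at a barrier of 13.6 kcal/mol in electronic energy above the complex of the two partners at ωB97M-V/def2-TZVP//B3LYP-D3(BJ)/ma-def2-SVP (with p functions on hydrogen) in a conductor-like polarizable continuum model of acetonitrile. Harmonic free energy from that complex stands at a barrier of 17.5 kcal/mol in free energy (harmonic, 1 atm) above the complex of the two partners at ωB97M-V/def2-TZVP//B3LYP-D3(BJ)/ma-def2-SVP (with p functions on hydrogen) in a conductor-like polarizable continuum model of acetonitrile. The other standard state has a barrier of 17.5 kcal/mol in free energy (harmonic, 1 M) above the complex of the two partners at ωB97M-V/def2-TZVP//B3LYP-D3(BJ)/ma-def2-SVP (with p functions on hydrogen) in a conductor-like polarizable continuum model of acetonitrile.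

Now the gap between the two zeros. Counted from the complex of the two partners the barrier in electronic energy at B3LYP-D3(BJ)/ma-def2-SVP (with p functions on hydrogen) in a conductor-like polarizable continuum model of acetonitrile is 3.1 kcal/mol higher than counted from the separated molecules. One caution: in a basis of this size each partner borrows the other's basis functions once the two are close, which lowers the complex and the transition state by a few kcal/mol against the separated molecules (basis-set superposition).

Last question: where does the step lead? The path has a reaction energy of -22.4 kcal/mol in electronic energy between the minima at the two ends of the path at ωB97M-V/def2-TZVP//B3LYP-D3(BJ)/ma-def2-SVP (with p functions on hydrogen) in a conductor-like polarizable continuum model of acetonitrile. Its geometry method has a reaction energy of -25.0 kcal/mol in electronic energy between the minima at the two ends of the path at B3LYP-D3(BJ)/ma-def2-SVP (with p functions on hydrogen) in a conductor-like polarizable continuum model of acetonitrile. The separate molecules have a reaction energy of -21.5 kcal/mol in electronic energy between the separate, relaxed molecules of the two sides at ωB97M-V/def2-TZVP//B3LYP-D3(BJ)/ma-def2-SVP (with p functions on hydrogen) in a conductor-like polarizable continuum model of acetonitrile. The blind forecast of -14.0 kcal/mol for the reaction energy in electronic energy between the separate, relaxed molecules of the two sides at ωB97M-V/def2-TZVP//B3LYP-D3(BJ)/ma-def2-SVP (with p functions on hydrogen) in a conductor-like polarizable continuum model of acetonitrile lies 7.5 kcal/mol over the calculated value.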